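The groups at the reacting atoms are read from the drawing, `[CH:6]#[N+:2][S-:5].COC[C:3](c1ncco1)=[O:9]>>COC[C@:3]1(c2ncco2)[CH:6]=[N:2][S:5][O:9]1`. As drawn, from left to right, this step is a 1,3-dipolar cycloaddition of a nitrile sulfide to a carbonyl group. This way round is one of two ways in which these two partners could add; calculation alone does not settle which way such partners take in an experiment.

What stands on the left? The molecule `[CH:6]#[N+:2][S-:5]` is a chain of three atoms: C6 carries one hydrogen and a triple bond to N2, N2 bears a formal positive charge, and S5 at the other end bears a formal negative charge. The molecule `COC[C:3](=[O:9])c1ncco1` is a ketone. Its carbonyl carbon C3, double-bonded to O9, carries a methoxymethyl group and an oxazole ring, joined through the ring carbon between that ring's nitrogen and oxygen.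

What stands on the right? The product `COC[C@:3]1(c2ncco2)[CH:6]=[N:2][S:5][O:9]1` has no formal charges and holds a new five-membered ring. Its ring atoms run C3, C6, N2, S5, O9. C3 is now a stereocentre, drawn with a defined configuration.

Which bonds change? Two bonds are new: C6-C3 forms between the two carbons, and S5-O9 forms between the sulfur and the carbonyl oxygen. No bond of the left side is gone entirely: C6-N2 drops from a triple to a double bond, and C3-O9 drops to a single bond.

Electronic energies in the gas phase are used throughout; the geometries come from B3LYP-D3(BJ)/def2-SVP and stay the same at both levels; each reaction energy is taken between the separate, relaxed molecules of the two sides. At B3LYP-D3(BJ)/def2-SVP this step's reaction energy is -15.7 kcal/mol; at ωB97M-V/def2-TZVP it is -26.3 kcal/mol; the shift is -10.6 kcal/mol. Among the 63 steps counted for this class, the shift has its median at -8.3 kcal/mol; -10.0 kcal/mol to -6.9 kcal/mol holds eight of ten; this step, not one of those counted, lies under that span. As to a further step of the class, the reaction energy at ωB97M-V/def2-TZVP is estimated as the one at B3LYP-D3(BJ)/def2-SVP less 8.3 kcal/mol, usually to within 1.7 kcal/mol, that span's farthest reach from its median; that margin is on the change of level alone. On this step: -15.7 kcal/mol less 8.3 kcal/mol gives -24.0 kcal/mol; the calculation at ωB97M-V/def2-TZVP has -26.3 kcal/mol; the difference, 2.3 kcal/mol, is outside the margin.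

How often such an estimate holds was counted on some computed cases of the class; for further cases it may hold less often.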